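The forecaster had the drawn structures and the bonds that change in front of it, and no number of the calculation. The step as drawn is `c1c(n[c:7]([cH:3][cH:2]1)NC(=O)c1ccc(cc1)Cl)C(F)=C1CCN(CC1)C.[CH3:6]>>N([C:7]1=NC(C(F)=C2CCN(C)CC2)=C[CH:2][C@@H:3]1[CH3:6])C(=O)c1ccc(cc1)Cl`. In kind, the step is an attack of a small carbon radical at a ring carbon of a six-membered aromatic ring. Exactly one bond forms, C3-C6, between the ring carbon C3 and the methyl carbon C6. In the reactant C3 bears one hydrogen and has C2 and C7 as ring neighbours, and C7 carries the amide nitrogen. In the product as drawn C3 bears the methyl group and one hydrogen, C2 carries the radical, and C7 is doubly bonded to the ring nitrogen.

The forecaster reasoned that the attack would cost the ring its aromatic sextet and gain a new sigma bond. It expected an exothermic step with an early transition state. The forecaster judged polar effects to be small for a methyl radical of nearly neutral polarity. Attack at C3 should place spin on C2, on C7 and on the ring carbon para to C3. The forecaster thought the exocyclic double bond at that para carbon would extend the delocalization. The amide nitrogen on C7 should offer modest stabilization through its lone pair. The forecaster concluded that these effects would bring the barrier slightly below that of addition to plain benzene. It expected the free energy barrier to be almost entirely entropic in origin, with two species brought together at a standard state. An early transition state should leave the forming bond long. The forecaster reasoned that the slightly activated ring would shift the separation marginally toward a longer distance.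

The measure is gas-phase free energy (298 K and 1 atm, Grimme's treatment of low modes), from the isolated molecules. Behind both energies and geometries stands the neural network potential OrbMol v2. For the addition of the methyl radical to C3, the calculation arrives at a 16.7 kcal/mol barrier. The blind guess of 16.0 kcal/mol for the barrier ended up 0.7 kcal/mol too low. The step as a whole has a reaction energy of -10.5 kcal/mol between the separated, relaxed molecules of both sides. The path began from one starting conformer.

The ring bonds at C3 come next. The computed structures have C2-C3 at 1.38 Å in the path's first minimum and C3-C7 at 1.39 Å at the start of the path. Next stand C2-C3 at 1.40 Å at the saddle and C3-C7 at 1.41 Å at the saddle. Then come C2-C3 at 1.50 Å at the product end and C3-C7 at 1.50 Å at the product end of the path. The new bond appears with C3-C6 at 1.54 Å in the path's last minimum. Set beside that, the calculation places C3-C6 at 2.25 Å in the transition state. The forecast of 2.30 Å for C3-C6 proved 0.05 Å too long. The potential aims to copy ωB97M-V with def2-TZVPD. A fit to DFT on related steps raised the energy of the separated reactants by four tenths of a kcal/mol.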